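In `CC[C:3]1=[CH:7][S:5][C:4](C)(C)[CH:1]=[CH:8]1>>CC/[C:3]([CH:7]=[S:5])=[CH:8]/[CH:1]=[C:4](C)C` the bond that has to break is S5-C4, and the bonds that have to be made are the double bonds S5-C7, C4-C1 and C8-C3. As drawn, from left to right, this step is a six-electron ring opening of a 2H-thiopyran, in which the bond from sulfur to the saturated ring carbon breaks, to an open-chain thiocarbonyl compound with a cis middle double bond. The reactant `CC[C:3]1=[CH:7][S:5][C:4](C)(C)[CH:1]=[CH:8]1` is a six-membered ring built from S5, C7, C3, C8, C1 and C4. Sulfur is bonded to both C7 and C4, and C4 is the saturated ring carbon, carrying two methyl groups. C3 carries the ethyl group and is double-bonded to C7, which bears one hydrogen. C1 and C8 are double-bonded to each other, with one hydrogen on each, and C8 is singly bonded to C3. The ring double bonds C3-C7 and C1-C8 each drop to a single bond. The product `CC/[C:3]([CH:7]=[S:5])=[CH:8]/[CH:1]=[C:4](C)C` is an open chain: C7 now bears sulfur as a thiocarbonyl end, C3 bears the new double bond to C8, and C4 is an alkene end with its two methyl groups. Gas phase, electronic energies, barriers from the reactant at its lowest located minimum; the geometries come from B3LYP-D3(BJ)/def2-SVP. 24.5 kcal/mol at B3LYP-D3(BJ)/def2-SVP, 24.8 kcal/mol at B3LYP-D3(BJ)/def2-TZVP: this step's barrier moves by +0.3 kcal/mol between the two. The moves of 290 steps computed alike in its class have the median +0.3 kcal/mol; eight of ten moves range from +0.1 kcal/mol to +0.7 kcal/mol: this step lies inside that span. The class's median move is small, +0.3 kcal/mol, so it is the allowance that counts; the B3LYP-D3(BJ)/def2-TZVP barrier of a next step computed alike is estimated from its B3LYP-D3(BJ)/def2-SVP barrier by adding the class's median, and 0.4 kcal/mol is the allowance: of the steps counted, eight of ten or more bear that out. With nothing added this step's barriers at B3LYP-D3(BJ)/def2-SVP and at B3LYP-D3(BJ)/def2-TZVP lie 0.3 kcal/mol apart; the sum with the median is 24.8 kcal/mol, 0.0 kcal/mol the distance left: within the allowance. The 290 steps counted include this step. B3LYP-D3(BJ)/def2-TZVP puts this step's barrier too low: on the same geometries ωB97M-V/def2-TZVP gives 32.9 kcal/mol.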